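What exactly do people mean when they quote "the barrier" of this step?

Let us begin with the structures as drawn: `C1CC[S:6]C1.CCC[C@@H:5](C)[Br:1]>>CCC[C@H:5](C)[S+:6]1CCCC1.[Br-:1]`. The sulfide on the left is a saturated ring of five atoms, four carbons and one sulfur. S6 is bonded to two methylene groups of that ring. C5, in the other partner, carries Br1, a methyl group, a propyl chain and one hydrogen. On the right, S6 has three carbon neighbours and a formal positive charge, and the bromine stands alone as an anion with a negative charge. Two bonds change: S6-C5 forms and C5-Br1 breaks.

The step drawn here, read from left to right, is a bimolecular alkylation of a sulfide by an alkyl halide to a sulfonium salt.

Between those two ends lies one saddle point. How high is it? Counted from where? Does its height stay the same when the level of theory or the medium changes? A barrier is a difference between two energies, so your question has several correct answers, and each one needs its convention stated.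

Here is the convention for this discussion: barriers are counted from the separated molecules; unless something else is named they are given in electronic energy, in a conductor-like polarizable continuum model of acetonitrile, at ωB97M-V/def2-TZVP//B3LYP-D3(BJ)/ma-def2-SVP (with p functions on hydrogen); the geometries were optimised in that medium too. On that count, the step has a 17.2 kcal/mol barrier in electronic energy above the separated molecules at ωB97M-V/def2-TZVP//B3LYP-D3(BJ)/ma-def2-SVP (with p functions on hydrogen) in a conductor-like polarizable continuum model of acetonitrile.

The separated molecules are one possible zero. The other is the complex that the two partners form at the reactant end of the path. Seen from there, the same saddle point carries a 21.3 kcal/mol barrier in electronic energy above the complex of the two partners at ωB97M-V/def2-TZVP//B3LYP-D3(BJ)/ma-def2-SVP (with p functions on hydrogen) in a conductor-like polarizable continuum model of acetonitrile. The gap between the two zeros can also be read at the level used for the geometries. Counted from the complex of the two partners the barrier in electronic energy at B3LYP-D3(BJ)/ma-def2-SVP (with p functions on hydrogen) in a conductor-like polarizable continuum model of acetonitrile is 5.4 kcal/mol higher than counted from the separated molecules. One caution: in a basis of this size each partner borrows the other's basis functions once the two are close, which lowers the complex and the transition state by a few kcal/mol against the separated molecules (basis-set superposition).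

Now keep the structures as they are and change only the method applied to them. What does each method give? In the calculation, the barrier in electronic energy above the separated molecules in a conductor-like polarizable continuum model of acetonitrile, always with the saddle point and the minima on both sides as optimised at B3LYP-D3(BJ)/ma-def2-SVP (with p functions on hydrogen), comes to 9.8 kcal/mol at B3LYP-D3(BJ)/ma-def2-SVP (with p functions on hydrogen), 11.1 kcal/mol at B3LYP-D3(BJ)/def2-TZVP, 15.2 kcal/mol at PBE0-D3(BJ)/def2-TZVP, 17.3 kcal/mol at ωB97X-D/def2-TZVP and 17.2 kcal/mol at ωB97M-V/def2-TZVP.

Last comes the surrounding medium, with three continuum models to compare. Going from the gas phase to a conductor-like polarizable continuum model of dichloromethane at B3LYP-D3(BJ)/ma-def2-SVP (with p functions on hydrogen), both on the geometries optimised in a conductor-like polarizable continuum model of acetonitrile, in electronic energy, lowers the barrier, counted from the separated molecules, by 8.4 kcal/mol. Next, going from the gas phase to a conductor-like polarizable continuum model of acetonitrile at B3LYP-D3(BJ)/ma-def2-SVP (with p functions on hydrogen), both on the geometries optimised in a conductor-like polarizable continuum model of acetonitrile, in electronic energy, lowers the barrier, counted from the separated molecules, by 9.6 kcal/mol. Finally, going from the gas phase to a conductor-like polarizable continuum model of water at B3LYP-D3(BJ)/ma-def2-SVP (with p functions on hydrogen), both on the geometries optimised in a conductor-like polarizable continuum model of acetonitrile, in electronic energy, lowers the barrier, counted from the separated molecules, by 9.8 kcal/mol.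

Where does the step lead once the saddle point is crossed? The path has a -7.5 kcal/mol reaction energy in electronic energy between the minima at the two ends of the path at B3LYP-D3(BJ)/ma-def2-SVP (with p functions on hydrogen) in a conductor-like polarizable continuum model of acetonitrile. The step has a -7.3 kcal/mol reaction energy in electronic energy between the minima at the two ends of the path at ωB97M-V/def2-TZVP//B3LYP-D3(BJ)/ma-def2-SVP (with p functions on hydrogen) in a conductor-like polarizable continuum model of acetonitrile.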